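`F[C:4]([CH:7]=[C:6]=[O:2])=[O:3].C[CH:8]=[O:10]>>C[C@H:8]1[O:3][C:4](F)=[CH:7][C:6](=[O:2])[O:10]1`

`C[Si](C)(C)[C:4](=[O:3])[CH:7]=[C:6]=[O:2].C[CH:8]=[O:10]>>C[Si](C)(C)[C:4]1=[CH:7][C:6](=[O:2])[O:10][C@H:8](C)[O:3]1`

Taken from left to right as drawn, the one reaction is a [4+2] cycloaddition of an alpha-oxoketene with a carbonyl compound to a 1,3-dioxin-4-one and so is the other.

The single change between the two structures is the group on C4: a fluorine atom in the fluoro member, and a trimethylsilyl group, bound through silicon, in the trimethylsilyl member. On the left-hand side of each reaction stand two separate molecules. One is the alpha-oxoketene, in which C4 carries a double bond to O3 and a single bond to C7, and C7 carries a double bond to C6. The other is the carbonyl compound, with a methyl group on C8 and a double bond between C8 and O10. On the right-hand side stands one molecule, a six-membered ring of the atoms C8, O3, C4, C7, C6 and O10. The right-hand side has two bonds that the left-hand side lacks: O3-C8 and C6-O10, which close the ring. Three double bonds are gone: O3-C4 drops to a single bond, C7-C6 drops to a single bond and C8-O10 drops to a single bond. C4-C7 rises to a double bond. On both sides of both reactions the changed group stands on C4, directly on an atom whose bonds change. In the ring, O3 and C7 are the neighbours of C4, and C8 and C6 stand two bonds from it.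

The four reaction energies are electronic energies, computed at B3LYP-D3(BJ)/def2-SVP; the same structures, those optimised in the gas phase, are used in both media; lower means more negative or less positive, and a lower member is named only where the two differ by more than 1.0 kcal/mol; one definition serves both members: right-hand side less left-hand side, taken between the separate, relaxed molecules of the two sides.

The reaction energies in the gas phase are -21.1 kcal/mol (the fluoro member) and -37.6 kcal/mol (the trimethylsilyl member); the trimethylsilyl member's reaction energy is the lower of the two, by 16.5 kcal/mol.

For the reaction energy in a conductor-like polarizable continuum model of acetonitrile the calculation returns -19.1 kcal/mol for the fluoro member and -35.9 kcal/mol for the trimethylsilyl member; the trimethylsilyl member's reaction energy is the lower of the two, by 16.8 kcal/mol.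

Run the trimethylsilyl member's reaction forwards and the fluoro member's backwards, on paper: the energy of that exchange is the trimethylsilyl member's reaction energy less the fluoro member's.

Putting the conductor-like model of acetonitrile in place of the gas phase shifts the fluoro member's reaction energy by +2.0 kcal/mol and the trimethylsilyl member's by +1.7 kcal/mol; that takes the difference from -16.5 kcal/mol to -16.8 kcal/mol: a change of 0.3 kcal/mol.

For 824 pairs from 468 reactions of the class, by size, reaction energies shift by 1.7 kcal/mol in the median and differences change by 0.5 kcal/mol; eight in ten differences change by no more than 1.1 kcal/mol; for the 551 pairs that can be ranked in the gas phase, the ranking in the conductor-like model of acetonitrile is the same in 502, reversed in 1 and too close to call in 48; this pair is part of that count.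

On a further pair from this class, carry the difference in the gas phase over unchanged; eight times out of ten the difference in the conductor-like model of acetonitrile lies within 1.1 kcal/mol of that; of the 551 ranked pairs the ranking survives in 502; the 0.5 kcal/mol of a difference compares with 1.7 kcal/mol for a reaction energy on its own: at least double; the 1.1 kcal/mol reflects how the differences scatter, not how accurate the continuum model is.

This pair: a change of 0.3 kcal/mol in the difference, within the 1.1 kcal/mol that covers eight pairs in ten; in the gas phase as in the conductor-like model of acetonitrile, the lower reaction energy belongs to the trimethylsilyl member.

How often such an estimate holds was counted on some computed cases of the class; for further cases it may hold less often.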